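Bonds to make and break in `[BH3-:9][NH3+:5].CC/[CH:8]=[N:3]/C>>[BH2:9][NH2:5].CC[CH2:8][NH:3]C`: H5-N3 and H9-C8 form, H5-N5 and B9-H9 break. The step drawn here, read from left to right, is a transfer of two hydrogens from an amine borane to an imine. On the left, the amine borane `[BH3-:9][NH3+:5]` supplies both hydrogens, H9 from boron atom B9 and H5 from nitrogen atom N5. It is drawn with formal charges, minus on B9 and plus on N5. Its partner, the imine `CC/[CH:8]=[N:3]/C`, has its double bond between carbon atom C8 and nitrogen atom N3, and those two atoms receive the hydrogens: the former H9 on C8, the former H5 on N3. C8-N3 drops to a single bond. An ethyl group stands on C8 and a methyl group on N3. On the right stand two neutral molecules, the secondary amine `CCCNC` and `[BH2:9][NH2:5]`, the amine borane stripped of H5 and H9. B9 and N5 are both formally neutral there. Geometries, harmonic frequencies and energies are all computed at B3LYP-D3(BJ)/def2-SVP in the gas phase; each reaction energy is the difference between the separate, relaxed molecules of the two sides: what the product side has, less what the reactant side has; throughout this class two molecules become two others; 298.15 K, every species an ideal gas at 1 atm. For this step the calculation gives a reaction energy of -26.3 kcal/mol in electronic energy and of -24.4 kcal/mol in free energy: its correction is +1.9 kcal/mol. By itself the entropy term is +0.2 kcal/mol: no molecule is gained or lost, so little free motion is traded for vibration or back; zero-point energy and thermal enthalpy make up the other +1.7 kcal/mol of the correction. Across all classes, over 2,071 computed steps in which two molecules become two others (none larger than 23 non-hydrogen atoms), around a median of +1.9 kcal/mol, four in five of the corrections lie from +0.1 kcal/mol to +3.7 kcal/mol; without a class to go by, the estimate is the electronic reaction energy plus 1.9 kcal/mol, give or take 1.8 kcal/mol. A step run backwards has the opposite correction, though, so that estimate holds only for steps like those counted. Among 127 counted steps of this class the median correction is +1.8 kcal/mol; +1.1 kcal/mol to +2.8 kcal/mol holds four in five; this step's own correction lies inside that range. To estimate the reaction energy in free energy of a further step of this class, add 1.8 kcal/mol to its electronic reaction energy and allow 1.0 kcal/mol (how far that range reaches from its median); neither margin says how accurate a reaction energy is at this level: each measures the spread of the correction. On this step the rule by the count of molecules gives -24.4 kcal/mol, which is the computed value to the tenth. By the class's median, -26.3 kcal/mol plus 1.8 kcal/mol, the estimate for this step is -24.5 kcal/mol: a gap of 0.1 kcal/mol to the computed -24.4 kcal/mol, inside the class's margin of 1.0 kcal/mol; the nearer estimate is the coarser one.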